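Look first at what hangs on the reacting atoms in `CC[C:7]#[N+:6][C-:1](C)[C:9](C)=[O:4]>>CC[c:7]1[n:6][c:1](C)[c:9](C)[o:4]1`. C7 carries an ethyl group and is triple-bonded to N6, which bears the positive charge as drawn. N6 is joined to C1, the carbon with the negative charge. C1 carries a methyl group and an acetyl group, whose carbonyl is C9 and O4. The new bond is C7-O4. On the way, C7-N6 drops to a double bond, C9-O4 drops to a single bond and C1-C9 rises to a double bond. The product holds a five-membered ring.

The step drawn here, read from left to right, is a ring closure of a C-acyl nitrile ylide to an oxazole.

How high is the climb from the open reactant to the ring? And how far does that figure differ when the same structures go to other levels? The saddle point and the minima on both sides were optimised at B3LYP-D3(BJ)/def2-SVP, and each other level is a single point on those structures. Energies are given in electronic energy at B3LYP-D3(BJ)/def2-SVP in the gas phase and a barrier is counted from the reactant at its lowest located minimum, unless something else is named.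

Take the shifts one at a time. With B3LYP-D3(BJ)/def2-SVP as the reference, B3LYP/6-31G(d)//B3LYP-D3(BJ)/def2-SVP moves the barrier, counted from the reactant at its lowest located minimum, by no more than 0.7 kcal/mol, in electronic energy in the gas phase: the two values count as about the same. Then, on a different basis set, with B3LYP-D3(BJ)/def2-SVP as the reference, B3LYP-D3(BJ)/def2-TZVP//B3LYP-D3(BJ)/def2-SVP moves the barrier, counted from the reactant at its lowest located minimum, by no more than 0.7 kcal/mol, in electronic energy in the gas phase: the two values count as about the same. Moving to another functional on that same basis set, with B3LYP-D3(BJ)/def2-SVP as the reference, M06-2X/def2-TZVP//B3LYP-D3(BJ)/def2-SVP gives a barrier, counted from the reactant at its lowest located minimum, that is 1.4 kcal/mol higher, in electronic energy in the gas phase. Back on the basis set of the geometry, with B3LYP-D3(BJ)/def2-SVP as the reference, PBE0-D3(BJ)/def2-SVP//B3LYP-D3(BJ)/def2-SVP moves the barrier, counted from the reactant at its lowest located minimum, by no more than 0.1 kcal/mol, in electronic energy in the gas phase: the two values count as about the same. Finally, with a different functional and a basis set of another family, with B3LYP-D3(BJ)/def2-SVP as the reference, ωB97X-D/6-311+G(d,p)//B3LYP-D3(BJ)/def2-SVP moves the barrier, counted from the reactant at its lowest located minimum, by no more than 0.1 kcal/mol, in electronic energy in the gas phase: the two values count as about the same.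

Now the barriers themselves, taken in the same order behind the geometry's own level. The barrier in electronic energy above the reactant at its lowest located minimum in the gas phase, always with the saddle point and the minima on both sides as optimised at B3LYP-D3(BJ)/def2-SVP, comes to 2.3 kcal/mol at B3LYP-D3(BJ)/def2-SVP, 3.0 kcal/mol at B3LYP/6-31G(d), 3.0 kcal/mol at B3LYP-D3(BJ)/def2-TZVP, 3.7 kcal/mol at M06-2X/def2-TZVP, 2.2 kcal/mol at PBE0-D3(BJ)/def2-SVP and 2.2 kcal/mol at ωB97X-D/6-311+G(d,p).

How far below the reactant does the product lie? The step comes with a reaction energy of -42.5 kcal/mol between the reactant and the product, each at its lowest located minimum, in electronic energy at B3LYP-D3(BJ)/def2-SVP in the gas phase. The first single point gives a reaction energy of -43.8 kcal/mol between the reactant and the product, each at its lowest located minimum, in electronic energy at B3LYP/6-31G(d)//B3LYP-D3(BJ)/def2-SVP in the gas phase. The next one brings a reaction energy of -40.2 kcal/mol between the reactant and the product, each at its lowest located minimum, in electronic energy at B3LYP-D3(BJ)/def2-TZVP//B3LYP-D3(BJ)/def2-SVP in the gas phase. After that stands a reaction energy of -49.0 kcal/mol between the reactant and the product, each at its lowest located minimum, in electronic energy at M06-2X/def2-TZVP//B3LYP-D3(BJ)/def2-SVP in the gas phase. Then comes a reaction energy of -48.9 kcal/mol between the reactant and the product, each at its lowest located minimum, in electronic energy at PBE0-D3(BJ)/def2-SVP//B3LYP-D3(BJ)/def2-SVP in the gas phase. The final value is a reaction energy of -47.7 kcal/mol between the reactant and the product, each at its lowest located minimum, in electronic energy at ωB97X-D/6-311+G(d,p)//B3LYP-D3(BJ)/def2-SVP in the gas phase.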